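Let us begin with what stands on the board. In `[CH:4]#[C:5]C(C)(C)C`, C5 carries a tert-butyl group, C4 carries one hydrogen, and a triple bond joins the two. In `C[BH:8]C`, B8 carries two methyl groups and H8. Written out with its labels, the step is `CC(C)(C)[C:5]#[CH:4].C[BH:8]C>>CC(C)(C)/[CH:5]=[CH:4]/[B:8](C)C`. Reading across the arrow, we see that two bonds form, C4-B8 and C5-H8, and that one breaks, B8-H8. The methyl groups stay on B8, the tert-butyl group stays on C5, and the link between C4 and C5 is drawn double on the right. The step drawn here, read from left to right, is a hydroboration of an alkyne by a free monomeric borane, boron and hydrogen adding to one side over four centres.

Now let us hear what a forecaster made of these structures alone. The forecaster pictured the empty orbital on boron meeting the pi system of the alkyne at the outset. It reasoned that the boron-carbon interaction would develop first, so C4-B8 should change before C5-H8. The forecaster expected one saddle point with no intermediate, and it concluded that the path would run in one stage. The forecaster judged that bond making would be only partly advanced at the transition state and that the product would lie well downhill; that should make the transition state early. It argued that the borane should be a strong electrophile and the alkyne a good partner, so the addition should go easily.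

We need common terms for the numbers. Unless something else is named, an energy here is an electronic energy at B3LYP-D3(BJ)/def2-SVP in the gas phase, and a barrier is counted from the complex of the two partners. By bond order is meant the Wiberg bond order in the IAO basis, by charge the IAO charge.

We can now walk the path from the reactant end. Where does the transition state lie? The transition state lies at 28% of the stretch of the path in which the bonds change. There we read C4-B8, B8-H8 and C5-H8 on the board: 28% into the stretch of the path in which the bonds change, the electronic energy at B3LYP-D3(BJ)/def2-SVP in the gas phase stands at 3.7 kcal/mol above the complex of the two partners; C4-B8 is 1.78 Å long (bond order 0.54), C5-H8 is 1.90 Å long (0.10), B8-H8 is 1.24 Å long (0.79). Now we set these bonds side by side. At the transition state, C4-B8 is further along than C5-H8. At the transition state, B8-H8 is less advanced than C4-B8.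

How high is this saddle point? The calculation gives a 4.1 kcal/mol barrier in electronic energy above the complex of the two partners at ωB97M-V/def2-TZVP//B3LYP-D3(BJ)/def2-SVP in the gas phase. Beside it we write a 3.7 kcal/mol barrier in electronic energy above the complex of the two partners at B3LYP-D3(BJ)/def2-SVP in the gas phase. The blind forecast of 12.0 kcal/mol for the barrier in electronic energy above the complex of the two partners at B3LYP-D3(BJ)/def2-SVP in the gas phase was 8.3 kcal/mol too high.

On the position of the saddle point, the blind forecast that the transition state would be early holds: judged by how far the bond changes have come at the transition state, 26% on average (under 40% early, over 60% late), the transition state is early; the per cent of the stretch says where it lies on the way, which is another measure.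

Do the bonds change together or one after the other? The blind forecast that C4-B8 would change before C5-H8 along the path has the numbers leaning in its favour: they put C4-B8 ahead, though not by enough on every measure for a firm call. The forecast that the path would run in one stage holds: along the path the bonds change in one stage.

We move on along the path and take C4-B8, C5-H8 and B8-H8 once more: 99% into the stretch of the path in which the bonds change, the electronic energy at B3LYP-D3(BJ)/def2-SVP in the gas phase stands at 33.4 kcal/mol below the complex of the two partners; C4-B8 is 1.57 Å long (bond order 0.97), C5-H8 is 1.11 Å long (0.91), B8-H8 is 2.20 Å long (0.03). At 99% of that stretch the path is not yet at its end: the energy there lies 15.5 kcal/mol above the minimum at the product end of the path. The calculation assigns the step a -48.9 kcal/mol reaction energy in electronic energy between the minima at the two ends of the path at B3LYP-D3(BJ)/def2-SVP in the gas phase.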